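I start with the bonds that have to be made and broken in `CC(C)(C)O[C:9]1=[CH:3][CH2:2][C:1]1=O>>CC(C)(C)O[C:9]([CH:3]=[CH2:2])=[C:1]=O`. C1-C2 breaks. Nothing new joins two atoms that were apart. C1-C9 rises to a double bond. C3-C2 rises to a double bond. C9-C3 drops to a single bond. I count the ring of `CC(C)(C)O[C:9]1=[CH:3][CH2:2][C:1]1=O`: C1, C2, C3 and C9, four atoms. C1 carries the carbonyl oxygen. C9 carries the oxygen of the tert-butoxy group. C3 keeps its one hydrogen. C2 keeps its two hydrogens and becomes a methylene end. Cutting C1-C2 opens the ring. In `[CH2:2]=[CH:3][C:9](=[C:1]=O)OC(C)(C)C` I read a chain: C2, C3, C9, C1, and then the oxygen on C1.

The step drawn here, read from left to right, is an electrocyclic ring opening of a cyclobutenone to a vinylketene.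

That settles the structures, and I go on to the energy. The geometries come from B3LYP-D3(BJ)/def2-SVP: the saddle point and the minima on both sides were optimised there, and every other level is a single point on those structures. Three questions stand open. How high is the barrier at that level? What does each of the other levels give for the same saddle point? And what reaction energy goes with each?

I fix the convention now: unless something else is named, barriers are counted from the reactant at its lowest located minimum and given in electronic energy, in the gas phase, at B3LYP-D3(BJ)/def2-SVP. For the step as drawn, the calculation gives a 30.5 kcal/mol barrier in electronic energy above the reactant at its lowest located minimum at B3LYP-D3(BJ)/def2-SVP in the gas phase. Now the single points, one after the other. The first delivers a 33.6 kcal/mol barrier in electronic energy above the reactant at its lowest located minimum at ωB97M-V/def2-TZVP//B3LYP-D3(BJ)/def2-SVP in the gas phase. The second delivers a 34.5 kcal/mol barrier in electronic energy above the reactant at its lowest located minimum at ωB97X-D/def2-TZVP//B3LYP-D3(BJ)/def2-SVP in the gas phase.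

Now the product end of the step. For the opened chain, the calculation finds a 9.2 kcal/mol reaction energy in electronic energy between the reactant and the product, each at its lowest located minimum at B3LYP-D3(BJ)/def2-SVP in the gas phase. The first single point has a 10.8 kcal/mol reaction energy in electronic energy between the reactant and the product, each at its lowest located minimum at ωB97M-V/def2-TZVP//B3LYP-D3(BJ)/def2-SVP in the gas phase. The second has an 11.3 kcal/mol reaction energy in electronic energy between the reactant and the product, each at its lowest located minimum at ωB97X-D/def2-TZVP//B3LYP-D3(BJ)/def2-SVP in the gas phase.

Back to the saddle point. How far does each barrier stand from the one at the geometry's own level? I keep the same order. In electronic energy in the gas phase, the change from B3LYP-D3(BJ)/def2-SVP to ωB97M-V/def2-TZVP//B3LYP-D3(BJ)/def2-SVP raises the barrier, counted from the reactant at its lowest located minimum, by 3.1 kcal/mol. And for the remaining level, in electronic energy in the gas phase, the change from B3LYP-D3(BJ)/def2-SVP to ωB97X-D/def2-TZVP//B3LYP-D3(BJ)/def2-SVP raises the barrier, counted from the reactant at its lowest located minimum, by 4.0 kcal/mol.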